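Start with the drawing, `C/[CH:7]=[CH:9]/[CH:5]=[CH:4]/Cl.COCC[CH:2]=[O:8]>>COCC[C@H:2]1[C@H:7](C)[CH:9]=[CH:5][C@H:4](Cl)[O:8]1`: a methyl group sits on C7 and a chlorine on C4, the two end carbons of the diene `C/[CH:7]=[CH:9]/[CH:5]=[CH:4]/Cl`, with C9 and C5 between them. In the aldehyde `COCC[CH:2]=[O:8]`, C2 carries a methoxyethyl chain and O8 is the carbonyl oxygen. The new bonds are C7-C2 and C4-O8, so a six-membered ring containing O8 closes in `COCC[C@@H:2]1[O:8][C@@H:4](Cl)[CH:5]=[CH:9][C@H:7]1C`. C9-C5 rises to a double bond, while C7-C9, C5-C4 and C2-O8 each drop to a single bond. As drawn, from left to right, this step is a hetero-Diels-Alder reaction of a diene with a heterodienophile. In the calculation the transition state is exo, with a ring of six reacting atoms.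

From the structures one would expect an aldehyde to be a weak partner for this diene. The forecaster reasoned that the single methyl group would donate only modestly and that the chlorine would withdraw mildly. The forecaster argued that the carbonyl would stay unactivated with no acid present, and it reasoned from these points to a figure for the barrier. The forecaster reasoned that trading a carbon-carbon pi bond and the carbonyl pi bond for two sigma bonds would pay off. It expected less gain than in an all-carbon cycloaddition, since the carbonyl pi bond would be a strong one to give up. It expected a stabilizing lone-pair interaction between the chlorine and the ring oxygen as well, so it expected a downhill step.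

Convention for these notes: unless something else is named, barriers are counted from the separated molecules and given in electronic energy, in the gas phase, at ωB97M-V/def2-TZVP//B3LYP-D3(BJ)/def2-SVP. The climb to the saddle point comes out as a barrier of 27.7 kcal/mol in electronic energy above the separated molecules at ωB97M-V/def2-TZVP//B3LYP-D3(BJ)/def2-SVP in the gas phase. The blind forecast of 27.0 kcal/mol for the barrier in electronic energy above the separated molecules at ωB97M-V/def2-TZVP//B3LYP-D3(BJ)/def2-SVP in the gas phase proved 0.7 kcal/mol too low, which counts as a hit.

Now the starting point of the count. Measured from the complex, the same saddle point stands at a barrier of 29.5 kcal/mol in electronic energy above the complex of the two partners at ωB97M-V/def2-TZVP//B3LYP-D3(BJ)/def2-SVP in the gas phase. On the gap between the two zeros, counted from the complex of the two partners the barrier in electronic energy at B3LYP-D3(BJ)/def2-SVP in the gas phase is 3.2 kcal/mol higher than counted from the separated molecules. The depth of the complex is no sharp number here: in a double-zeta basis close partners borrow each other's basis functions, and that lowers both the complex and the transition state by a few kcal/mol against the separated molecules. That deals with the zero; the method is the next thing to vary.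

Swapping it on fixed structures, keeping the structures of the saddle point and of the minima on both sides as B3LYP-D3(BJ)/def2-SVP gave them, the barrier in electronic energy above the separated molecules in the gas phase is 23.2 kcal/mol at B3LYP-D3(BJ)/def2-SVP, 22.6 kcal/mol at B3LYP-D3(BJ)/6-31G(d), 26.5 kcal/mol at M06-2X/6-311+G(d,p), 28.1 kcal/mol at M06-2X/def2-TZVP and 27.7 kcal/mol at ωB97M-V/def2-TZVP. Now shift by shift: with B3LYP-D3(BJ)/def2-SVP as the reference, B3LYP-D3(BJ)/6-31G(d)//B3LYP-D3(BJ)/def2-SVP moves the barrier, counted from the separated molecules, by no more than 0.6 kcal/mol, in electronic energy in the gas phase: the two values count as about the same. Moving on, with B3LYP-D3(BJ)/def2-SVP as the reference, M06-2X/6-311+G(d,p)//B3LYP-D3(BJ)/def2-SVP gives a barrier, counted from the separated molecules, that is 3.3 kcal/mol higher, in electronic energy in the gas phase. Last of the three, with B3LYP-D3(BJ)/def2-SVP as the reference, M06-2X/def2-TZVP//B3LYP-D3(BJ)/def2-SVP gives a barrier, counted from the separated molecules, that is 4.9 kcal/mol higher, in electronic energy in the gas phase.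

Continuum media come last. The barrier, counted from the separated molecules, moves by 0.8 kcal/mol on the way from the gas phase into a conductor-like polarizable continuum model of acetonitrile, at B3LYP-D3(BJ)/def2-SVP, in electronic energy: the two values count as about the same. Then, the barrier, counted from the separated molecules, rises by 1.1 kcal/mol on the way from the gas phase into the SMD (solvation model based on density) continuum model of acetonitrile, at B3LYP-D3(BJ)/def2-SVP, in electronic energy. Next, the barrier, counted from the separated molecules, moves by 0.5 kcal/mol on the way from the gas phase into a conductor-like polarizable continuum model of toluene, at B3LYP-D3(BJ)/def2-SVP, in electronic energy: the two values count as about the same. And finally, the barrier, counted from the separated molecules, rises by 1.2 kcal/mol on the way from the gas phase into the SMD (solvation model based on density) continuum model of toluene, at B3LYP-D3(BJ)/def2-SVP, in electronic energy.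

Now where the step leads. The step ends with a reaction energy of -31.5 kcal/mol in electronic energy between the separate, relaxed molecules of the two sides at ωB97M-V/def2-TZVP//B3LYP-D3(BJ)/def2-SVP in the gas phase. The blind forecast of -17.0 kcal/mol for the reaction energy in electronic energy between the separate, relaxed molecules of the two sides at ωB97M-V/def2-TZVP//B3LYP-D3(BJ)/def2-SVP in the gas phase proved 14.5 kcal/mol too high. The path has a reaction energy of -29.6 kcal/mol in electronic energy between the minima at the two ends of the path at ωB97M-V/def2-TZVP//B3LYP-D3(BJ)/def2-SVP in the gas phase. The geometry method gives a reaction energy of -28.2 kcal/mol in electronic energy between the minima at the two ends of the path at B3LYP-D3(BJ)/def2-SVP in the gas phase.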